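`N[C:2](O)=[O:9].C[CH:1](C)[CH3:3]`

Study notes, starting from the drawings. C2 carries an amino group and a hydroxyl group and is doubly bonded to O9. C1 carries two methyl groups and H1, and next to it stands C3, a third methyl carbon, with H3 on it. The reaction as drawn is `N[C:2](O)=[O:9].C[CH:1](C)[CH3:3]>>C[C:1](C)=[CH2:3].N[CH:2](O)[OH:9]`.

Follow the labels. H1 leaves C1 and ends up on C2, while H3 leaves C3 and ends up on O9. So C1-H1 and C3-H3 break, H1-C2 and H3-O9 form, C2-O9 drops to a single bond and C1-C3 rises to a double bond. Both hydrogens change partner in the same step, one onto carbon and one onto oxygen. The hydrocarbon ends as an alkene, and C2 ends with four single bonds.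

The saddle point and the minima on both sides were optimised at B3LYP-D3(BJ)/def2-SVP; every other level is a single point on those geometries. At the saddle point the reacting atoms form a ring of six atoms: C1, H1, C2, O9, H3, C3.

How high does that saddle point lie? How far does the number differ from level to level? And what happens to the energy of the whole reaction?

What follows is electronic energy at B3LYP-D3(BJ)/def2-SVP in the gas phase wherever nothing else is named, with each barrier counted from the separated molecules. Start with the level that keeps the basis set. Set against B3LYP-D3(BJ)/def2-SVP, B3LYP/def2-SVP//B3LYP-D3(BJ)/def2-SVP raises the barrier, counted from the separated molecules, by 5.5 kcal/mol, both in electronic energy in the gas phase. Next, the level that changes the basis set as well. Set against B3LYP-D3(BJ)/def2-SVP, M06-2X/def2-TZVP//B3LYP-D3(BJ)/def2-SVP raises the barrier, counted from the separated molecules, by 5.7 kcal/mol, both in electronic energy in the gas phase.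

With both shifts noted, on to the barriers themselves. In the calculation, the barrier in electronic energy above the separated molecules in the gas phase, always with the saddle point and the minima on both sides as optimised at B3LYP-D3(BJ)/def2-SVP, comes to 66.5 kcal/mol at B3LYP-D3(BJ)/def2-SVP, 72.0 kcal/mol at B3LYP/def2-SVP and 72.2 kcal/mol at M06-2X/def2-TZVP.

Now the energy of the whole reaction, products against starting molecules. The calculation finds a reaction energy of 41.6 kcal/mol in electronic energy between the separate, relaxed molecules of the two sides at B3LYP-D3(BJ)/def2-SVP in the gas phase. Next comes a reaction energy of 41.4 kcal/mol in electronic energy between the separate, relaxed molecules of the two sides at B3LYP/def2-SVP//B3LYP-D3(BJ)/def2-SVP in the gas phase. Last stands a reaction energy of 36.3 kcal/mol in electronic energy between the separate, relaxed molecules of the two sides at M06-2X/def2-TZVP//B3LYP-D3(BJ)/def2-SVP in the gas phase.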